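`COc1ccccc1[C:2]1=[C:9](C)[CH2:3][C:4](=[O:6])[CH2:1]1>>COc1ccccc1[C:2]([C:9](C)=[CH2:3])=[CH2:1].[C-:4]#[O+:6]`

`CCOC(=O)[C:2]1=[C:9](C)[CH2:3][C:4](=[O:6])[CH2:1]1>>CCOC(=O)[C:2]([C:9](C)=[CH2:3])=[CH2:1].[C-:4]#[O+:6]`

The pair shown is made of two reactions of a single class: from left to right as drawn, a cheletropic loss of carbon monoxide from a cyclic ketone to a diene each time.

The 2-methoxyphenyl member and the ethoxycarbonyl member have the same core on the left-hand side: a single molecule with a five-membered ring of C1, C2, C9, C3 and C4. C4 is the ketone carbon and carries O6, a double bond joins C9 to C2, and C9 bears a methyl group. The right-hand side of each member holds two molecules: carbon monoxide, made up of C4 and O6, and an open-chain diene with the carbon sequence C1, C2, C9, C3. The changes are alike in both members. C3-C4 breaks and C1-C4 breaks, which removes C4 from the ring and opens it. C3-C9 rises to a double bond and C2-C1 rises to a double bond, while C9-C2 drops to a single bond. C4-O6 rises to a triple bond, drawn with a formal negative charge on C4 and a formal positive charge on O6. The one group changed is the substituent on C2: a 2-methoxyphenyl group in the 2-methoxyphenyl member, an ethoxycarbonyl group in the ethoxycarbonyl member. It thus sits directly on an atom whose bonds change. On the left-hand side, C2 is a ring carbon of the double bond, bonded to C1 and C9. On the right-hand side, C2 is an inner carbon of the diene, with C1 as a methylene end.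

Both reaction energies are defined alike: the difference between the separate, relaxed molecules of the two sides, with the left-hand side subtracted; the level B3LYP-D3(BJ)/def2-SVP and electronic energy are common to the four reaction energies; the structures of reactants and products were optimised once, in the gas phase, and both media use them; reaction energies are ranked with their signs, the more negative being the lower, and not ranked at 1.0 kcal/mol or less apart.

In the gas phase the 2-methoxyphenyl member shows a reaction energy of 33.7 kcal/mol, the ethoxycarbonyl member one of 35.9 kcal/mol; the two differ by 2.2 kcal/mol, with the 2-methoxyphenyl member the lower.

In a conductor-like polarizable continuum model of toluene, 34.7 kcal/mol is computed as the reaction energy of the 2-methoxyphenyl member, 37.4 kcal/mol as that of the ethoxycarbonyl member; the two differ by 2.7 kcal/mol, with the 2-methoxyphenyl member the lower.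

On paper, the ethoxycarbonyl member's reaction forwards and the 2-methoxyphenyl member's backwards add up to an exchange, whose energy is the ethoxycarbonyl member's reaction energy less the 2-methoxyphenyl member's.

The shifts from the gas phase to the conductor-like model of toluene are +1.0 kcal/mol (the 2-methoxyphenyl member) and +1.5 kcal/mol (the ethoxycarbonyl member); that takes the difference from +2.2 kcal/mol to +2.7 kcal/mol: a change of 0.5 kcal/mol.

For 320 pairs from 264 reactions of the class, signs aside, the median is 1.3 kcal/mol for a reaction energy's shift and 0.2 kcal/mol for a difference's change, and 0.4 kcal/mol bounds the change in eight pairs out of ten; ranking is possible in the gas phase for 192 pairs: in the conductor-like model of toluene the ranking comes out the same in 178, opposite in none, too close to call in 14; this pair was itself counted.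

On a further pair from this class, no correction is applied: the difference in the gas phase is taken over in the conductor-like model of toluene, and eight times out of ten that misses by 0.4 kcal/mol or less; of the 192 ranked pairs the ranking survives in 178; one reaction energy alone shifts by 1.3 kcal/mol in the median, at least double the 0.2 kcal/mol of a difference; whether the continuum model is right in itself, these counts do not say.

Held against that rule, this pair's difference changes by 0.5 kcal/mol, outside the rule's 0.4 kcal/mol; and the 2-methoxyphenyl member keeps the lower reaction energy from the gas phase to the conductor-like model of toluene.

How often such an estimate holds was counted on some computed cases of the class; for further cases it may hold less often.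

With the geometries unchanged, a better level, ωB97M-V/def2-TZVP, gives gas-phase reaction energies of +27.7 kcal/mol for the 2-methoxyphenyl member and +30.4 kcal/mol for the ethoxycarbonyl member.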